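`c1coc([C:8]([O:1][CH2:5][CH:6]=[CH2:7])=[S:4])c1`

A furan ring sits on C8 and an allyl chain sits on O1 in the reaction as drawn, `c1coc([C:8]([O:1][CH2:5][CH:6]=[CH2:7])=[S:4])c1>>c1coc([C:8](=[O:1])[S:4][CH2:7][CH:6]=[CH2:5])c1`. As drawn, from left to right, this step is a [3,3] rearrangement of an O-allylic thiono compound to the S-allylic thiolo compound, drawn as one step. Each side holds one molecule, and the two molecules are isomers. The molecule on the left is a thiocarbonyl compound: S4 is the doubly bonded atom on C8 and O1 is the singly bonded one, with the chain running from O1 through C5 and C6 to the terminal alkene carbon C7. The molecule on the right is a carbonyl compound: O1 is the doubly bonded atom on C8, and S4 carries the allyl chain through C7, with the alkene between C6 and C5. The furan ring joins C8 through the ring carbon next to the ring oxygen. The allyl chain has no substituent on C5, C6 or C7 beyond hydrogen. S4-C7 forms, a new bond between the sulfur and the alkene end of the chain. O1-C5 breaks. C8-O1 rises to a double bond and S4-C8 drops to a single bond. C5-C6 rises to a double bond and C6-C7 drops to a single bond. At the transition state the reacting atoms form a ring of six atoms, in the boat form. In this class one molecule becomes another; each reaction energy is the difference between the reactant and the product, each at its lowest located minimum: what the product side has, less what the reactant side has; everything here is at B3LYP-D3(BJ)/def2-SVP in the gas phase, the geometries and harmonic frequencies too. The correction of this step is -0.7 kcal/mol: its reaction energy is -10.2 kcal/mol in electronic energy and -10.9 kcal/mol with zero-point energy. Every vibration keeps some energy even at absolute zero, its zero-point energy; the number of molecules stays the same, so no free motion is traded for vibration: the correction comes from vibrations that have grown stiffer or softer. Over 14,077 computed steps of every class in which one molecule becomes another (up to 26 non-hydrogen atoms), the middle one of the corrections is 0.0 kcal/mol; four in five stay between -0.9 kcal/mol and +1.8 kcal/mol; without a class to go by, the estimate is the electronic reaction energy itself, give or take 1.8 kcal/mol. -0.8 kcal/mol is the median correction of 344 counted steps of this one class; four in five of them lie from -1.0 kcal/mol to -0.7 kcal/mol; this step's own correction lies at the upper end of that range. For a further step of the class: take 0.8 kcal/mol off its electronic reaction energy to obtain the one with zero-point energy; margin 0.2 kcal/mol, that range's farthest reach from its median; the margins told here describe the correction's spread, not the reaction energy's accuracy. Here the rule by the count of molecules leaves -10.2 kcal/mol as it stands, and the calculation gives -10.9 kcal/mol: a gap of 0.7 kcal/mol, inside that rule's margin of 1.8 kcal/mol. The class's rule, worked likewise: -10.2 kcal/mol less 0.8 kcal/mol gives -11.0 kcal/mol, 0.1 kcal/mol from the computed -10.9 kcal/mol, inside the class's margin of 0.2 kcal/mol; here the class's rule comes nearer.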